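`CO[C:2]1=[C:1](F)[CH2:8][S:4](=O)(=O)[CH2:3]1>>CO[C:2]([C:1](F)=[CH2:8])=[CH2:3].O=[S:4]=O`

`CO[C:2]1=[C:1](C(C)(C)C)[CH2:8][S:4](=O)(=O)[CH2:3]1>>CO[C:2]([C:1](C(C)(C)C)=[CH2:8])=[CH2:3].O=[S:4]=O`

One class holds both reactions shown: taken from left to right as drawn, either one is a cheletropic loss of sulfur dioxide from a 3-sulfolene to a diene.

The single change between the two structures is the group on C1: a fluorine atom in the fluoro member, a tert-butyl group in the tert-butyl member. The left-hand side of each reaction is one molecule, a five-membered cyclic sulfone. In its ring, C1 and C2 share the double bond, and S4 links C8 to C3. The right-hand side holds two molecules: sulfur dioxide, which contains S4, and an open-chain diene built on the four carbons C8, C1, C2 and C3. The bond changes are the same in both members. C8-S4 and C3-S4 break. C8-C1 rises to a double bond, C2-C3 rises to a double bond, and C1-C2 drops to a single bond. No bond joins a new pair of atoms. The changed group stands on C1 on both sides, directly on an atom whose bonds change. On the left-hand side, C1 is a carbon of the ring double bond, next to C8, which bears a bond to S4. On the right-hand side, C1 is an inner carbon of the diene, next to the methylene end C8.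

Either member's reaction energy is a difference between the separate, relaxed molecules of the two sides: right-hand side less left-hand side; the four numbers rest on the structures optimised at B3LYP-D3(BJ)/def2-SVP; reaction energies are ranked with their signs, the more negative being the lower, and not ranked at 1.0 kcal/mol or less apart; only the level changes; the reaction energies stay electronic and in the gas phase. The reaction energies at B3LYP-D3(BJ)/def2-SVP are -0.6 kcal/mol (the fluoro member) and 6.8 kcal/mol (the tert-butyl member); the fluoro member's reaction energy is the lower of the two, by 7.4 kcal/mol. At ωB97M-V/def2-TZVP the reaction energy of the fluoro member is 9.5 kcal/mol and that of the tert-butyl member 15.5 kcal/mol; the fluoro member's reaction energy is the lower of the two, by 6.0 kcal/mol. The difference, the tert-butyl member's reaction energy less the fluoro member's, is what a formal exchange would cost or give: the tert-butyl member's reaction forwards together with the fluoro member's backwards. As the level changes, the fluoro member's reaction energy shifts by +10.1 kcal/mol, the tert-butyl member's by +8.7 kcal/mol; the difference between the two changes by 1.4 kcal/mol, from +7.4 kcal/mol to +6.0 kcal/mol. From 294 reactions of this class 438 pairs were formed and counted: a reaction energy shifts by 9.0 kcal/mol in the median, a difference by 0.7 kcal/mol (sizes only); eight in ten differences change by 1.4 kcal/mol at most; ranking is possible at B3LYP-D3(BJ)/def2-SVP for 330 pairs: at ωB97M-V/def2-TZVP the ranking comes out the same in 295, opposite in none, too close to call in 35; the pairs counted for the class include this pair. On a further pair from this class, take the difference at ωB97M-V/def2-TZVP to be its value at B3LYP-D3(BJ)/def2-SVP: within 1.4 kcal/mol of that value eight times out of ten; the ranking is kept in 295 of 330 ranked pairs; one reaction energy alone shifts by 9.0 kcal/mol in the median, at least double the 0.7 kcal/mol of a difference; agreement between the two settings is counted; the accuracy of either level is a separate matter. This pair: a change of 1.4 kcal/mol in the difference, within the 1.4 kcal/mol that covers eight pairs in ten; the ranking is the same both times: the fluoro member lies lower at B3LYP-D3(BJ)/def2-SVP and at ωB97M-V/def2-TZVP.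

How often such an estimate holds was counted on some computed cases of the class; for further cases it may hold less often.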